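Start with what the drawing shows. The first compound, `C[C:8]1(C)[C:1](=O)[O:3][C@@H:7]1c1ccoc1`, is a four-membered lactone ring carrying two methyl groups on one ring carbon and a 3-furyl group on the other. In the labels, C8 bears the two methyl groups, C7 bears the 3-furyl group and one hydrogen, C1 is the carbonyl carbon, and O3 is the ring oxygen that links C1 to C7. The second compound, `CC[C@H:7]1[O:3][C:1](=O)[C:8]1(C)C`, has the same ring and the same two methyl groups, with an ethyl group on C7 where the 3-furyl group stood. That is the one change.

The step itself, drawn for the 3-furyl member, is `C[C:8]1(C)[C:1](=O)[O:3][C@@H:7]1c1ccoc1>>C[C:8](C)=[CH:7]c1ccoc1.O=[C:1]=[O:3]`. C8-C1 breaks, C7-O3 breaks, carbon dioxide leaves, and C8-C7 and C1-O3 each rise to a double bond. The ethyl member ends as `CC[CH:7]=[C:8](C)C`, the 3-furyl member as `C[C:8](C)=[CH:7]c1ccoc1`. The group that was changed sits directly on a reacting atom, and C7 holds the bond to O3 that breaks and the bond to C8 that becomes double.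

The forecaster reasoned that C7-O3 would break ahead of C8-C1 and that C7 would carry positive charge at the transition state. The forecaster argued that the group on C7 would decide the barrier. The forecaster expected an ethyl group to give that charge only weak support. The forecaster thought a furan ring could spread the charge into its pi system. The forecaster concluded that the 3-furyl member would have the lower barrier, and it guessed a figure for the gap between the two.

Unless something else is named, an energy here is an electronic energy at ωB97M-V/def2-TZVP on geometries from B3LYP-D3(BJ)/def2-SVP in the gas phase, and a barrier is counted from the reactant at its lowest located minimum. The blind forecast that the 3-furyl member would have the lower barrier holds: the barrier in electronic energy above the reactant at its lowest located minimum at ωB97M-V/def2-TZVP//B3LYP-D3(BJ)/def2-SVP in the gas phase for the ethyl member, 40.6 kcal/mol, is higher than that for the 3-furyl member, 39.4 kcal/mol. As to the size, the blind forecast of 4.0 kcal/mol for the gap by which the 3-furyl member would lie below the other, both barriers taken in electronic energy above the reactant at its lowest located minimum at ωB97M-V/def2-TZVP//B3LYP-D3(BJ)/def2-SVP in the gas phase, came out 2.8 kcal/mol too large. In the calculation, the barrier in electronic energy above the reactant at its lowest located minimum at ωB97M-V/def2-TZVP//B3LYP-D3(BJ)/def2-SVP in the gas phase of the ethyl member lies 1.2 kcal/mol above that of the 3-furyl member.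

Now each transition state, one bond at a time, beginning where the two molecules differ. By bond order is meant the Wiberg bond order in the IAO basis, at B3LYP-D3(BJ)/def2-SVP. At C7, C7-O3 at the transition state of the ethyl member, 2.16 Å, is shorter than that bond at the transition state of the 3-furyl member, 2.24 Å. Across the ring, C8-C1 at the transition state of the 3-furyl member, 1.72 Å, is shorter than that bond at the transition state of the ethyl member, 1.78 Å. Within each member, at the transition state of the 3-furyl member, C7-O3 is further along than C8-C1, and C7-O3 is further along than C8-C1 at the transition state of the ethyl member. For how evenly the two bonds change, the synchronicity at the transition state of the 3-furyl member, 0.56, is smaller than that at the transition state of the ethyl member, 0.67. In overall progress, the mean share of their change in bond order that the two breaking bonds have made at the transition state of the 3-furyl member, 57%, and that at the transition state of the ethyl member, 59%, are about the same. The transition state is central in both members.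

Where the step ends, the reaction energy in electronic energy between the separate, relaxed molecules of the two sides at ωB97M-V/def2-TZVP//B3LYP-D3(BJ)/def2-SVP in the gas phase for the ethyl member, -6.5 kcal/mol, is higher than that for the 3-furyl member, -9.3 kcal/mol. For comparison, the barrier in electronic energy above the reactant at its lowest located minimum at B3LYP-D3(BJ)/def2-SVP in the gas phase for the 3-furyl member, 32.6 kcal/mol, is lower than that for the ethyl member, 35.7 kcal/mol.

Does the C7-O3 distance at the transition state go along with the barrier in this pair?

In this pair the lower barrier in electronic energy above the reactant at its lowest located minimum at ωB97M-V/def2-TZVP//B3LYP-D3(BJ)/def2-SVP in the gas phase goes with the longer C7-O3 distance at the transition state.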